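`[CH:4]#[N+:7][CH2-:6].COC(=O)[CH:8]=[CH2:9]>>COC(=O)[C@H:8]1[CH2:6][N:7]=[CH:4][CH2:9]1`

`[CH:4]#[N+:7][CH2-:6].CN(C)C(=O)[CH:8]=[CH2:9]>>CN(C)C(=O)[C@H:8]1[CH2:6][N:7]=[CH:4][CH2:9]1`

The pair shown is made of two reactions of a single class: each time, from left to right as drawn, a 1,3-dipolar cycloaddition of a nitrile ylide to an alkene.

The methoxycarbonyl member and the dimethylcarbamoyl member share their nitrile ylide. On the left-hand side of each, a terminal carbon, C4, is triply bonded to N7, and N7 is joined to the methylene carbon C6; N7 carries a positive charge and C6 a negative one. Beside the ylide stands the alkene, its double bond running between C9, a bare methylene end, and C8, which carries the group that varies.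

The right-hand side of each is one neutral molecule, a five-membered ring running C4, C9, C8, C6, N7 and back to C4. Two new bonds close that ring: C4-C9 and C6-C8. C9-C8 drops to a single bond. The ylide's triple bond appears on the right as a carbon-nitrogen double bond inside the ring, and the two formal charges are gone.

The one group changed is the one on C8: methoxycarbonyl in the methoxycarbonyl member, dimethylcarbamoyl in the dimethylcarbamoyl member. On both sides of both reactions it sits directly on C8, an atom whose bonds change: on the alkene at the left, on the ring at the right.

The structures of reactants and products were optimised once, at B3LYP-D3(BJ)/def2-SVP, and both levels use them; only the level changes; the reaction energies stay electronic and in the gas phase; either member's reaction energy is a difference between the separate, relaxed molecules of the two sides: right-hand side less left-hand side; a difference of 1.0 kcal/mol or less is too close to call; above that, the lower reaction energy is the more negative or less positive one.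

At B3LYP/def2-SVP, -64.8 kcal/mol is computed as the reaction energy of the methoxycarbonyl member, -65.4 kcal/mol as that of the dimethylcarbamoyl member; with a difference of 0.6 kcal/mol no lower member is named.

At B3LYP-D3(BJ)/def2-SVP the reaction energy of the methoxycarbonyl member is -70.2 kcal/mol and that of the dimethylcarbamoyl member -71.6 kcal/mol: a difference of 1.4 kcal/mol, and the dimethylcarbamoyl member lies lower.

Subtracting the methoxycarbonyl member's reaction energy from the dimethylcarbamoyl member's gives the energy of a formal exchange: the dimethylcarbamoyl member's reaction forwards, the methoxycarbonyl member's backwards.

As the level changes, the methoxycarbonyl member's reaction energy shifts by -5.4 kcal/mol, the dimethylcarbamoyl member's by -6.2 kcal/mol; with its sign, the difference is -0.6 kcal/mol before and -1.4 kcal/mol after the change, 0.8 kcal/mol apart.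

From 315 reactions of this class 328 pairs were formed and counted: 0.7 kcal/mol is the median size of a difference's change, 7.4 kcal/mol that of a reaction energy's shift; in eight pairs out of ten the change is 1.3 kcal/mol or less; 192 pairs can be ranked at B3LYP/def2-SVP, and at B3LYP-D3(BJ)/def2-SVP the ranking is unchanged in 170, reversed in 2 and lost, as too close, in 20; this pair was itself counted for the class.

Looking ahead to the next pair of this class, take the difference as it stands at B3LYP/def2-SVP and use that value at B3LYP-D3(BJ)/def2-SVP: eight pairs out of ten stay within 1.3 kcal/mol; of the 192 ranked pairs the ranking survives in 170; one reaction energy alone shifts by 7.4 kcal/mol in the median, at least double the 0.7 kcal/mol of a difference; agreement between the two settings is counted; the accuracy of either level is a separate matter.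

The rule, applied to this pair, misses by 0.8 kcal/mol, within the 1.3 kcal/mol allowed; at B3LYP/def2-SVP no lower member can be named, while at B3LYP-D3(BJ)/def2-SVP the dimethylcarbamoyl member lies lower.

How often such an estimate holds was counted on some computed cases of the class; for further cases it may hold less often.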